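Student: When these two molecules close up into a ring, what happens along the way, and how high is the hill?

Tutor: Start with what the drawings show. The first partner is `COC(=O)[N-:8][N+:4](C)=[CH2:1]`. Its methylene end is C1, drawn with a double bond to N4, which bears a methyl group and a formal positive charge. Next to N4 stands N8, which bears the formal negative charge and is attached to the carbonyl carbon of a methyl carbamate group. The second partner is propene, `C[CH:6]=[CH2:2]`. Here C6 is the alkene carbon that holds the methyl group, and C2 is the unsubstituted methylene end.

Now look at the product, `COC(=O)[N:8]1[N:4](C)[CH2:1][C@@H:6](C)[CH2:2]1`. It is a ring of five atoms, with the two nitrogens side by side and no formal charges left. To get there, C1-C6 forms and N8-C2 forms. C1-N4 drops to a single bond, and C6-C2 drops to a single bond as well. The methyl-bearing carbon C6 ends up attached to C1, and the plain methylene C2 is attached to the carbamate nitrogen N8. The transition state located for this pairing has the exo shape.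

That leaves things the drawings cannot tell us. Is there one stage or are there several? Where on the path does the transition state lie? How high is it? How far apart are the reacting atoms at different places along the way?

Two conventions before any number. On energies, what follows is electronic energy at B3LYP-D3(BJ)/def2-SVP in the gas phase wherever nothing else is named, with each barrier counted from the complex of the two partners. On bonding, the bond orders are of Wiberg's kind, in the IAO basis.

As for the overall form, the path has a single stage. So we can walk it from one end to the other. Look at the two gaps, C1 to C6 and N8 to C2, on the reactant side of the top: 25% into the stretch of the path in which the bonds change, the electronic energy at B3LYP-D3(BJ)/def2-SVP in the gas phase stands at 6.9 kcal/mol above the complex of the two partners; C1-C6 is 2.60 Å long (bond order 0.12), N8-C2 is 2.46 Å long (0.12).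

Where is the top itself? In the calculation, the transition state comes at 45% of the stretch of the path in which the bonds change, and judged by how far the bond changes have come, the transition state is early. Its height comes out as a 9.5 kcal/mol barrier in electronic energy above the complex of the two partners at B3LYP-D3(BJ)/def2-SVP in the gas phase. A single-point energy on the same geometry yields a 12.7 kcal/mol barrier in electronic energy above the complex of the two partners at ωB97M-V/def2-TZVP//B3LYP-D3(BJ)/def2-SVP in the gas phase.

You may also ask when each new bond passes its midpoint. For the carbon-carbon bond, C1-C6 reaches half of its change at 56% of the stretch of the path in which the bonds change; for the nitrogen-carbon bond, N8-C2 reaches half of its change at 61% of that stretch.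

Finally, go to the product end and check the same two distances, now as ring bonds, along with the energy there: 99% into the stretch of the path in which the bonds change, the electronic energy at B3LYP-D3(BJ)/def2-SVP in the gas phase stands at 30.6 kcal/mol below the complex of the two partners; C1-C6 is 1.58 Å long (bond order 0.95), N8-C2 is 1.63 Å long (0.89).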